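The lactone `CCOC(=O)[C@:9]1(CC)[CH2:5][C:6](=O)[O:2]1` bears an ethyl group and an ethyl ester group on one ring carbon, and its ring has four atoms. That carbon is C9; its ring neighbours are the methylene carbon C5 and the ring oxygen O2, and the carbonyl carbon C6 links C5 to O2. The reaction as drawn is `CCOC(=O)[C@:9]1(CC)[CH2:5][C:6](=O)[O:2]1>>CCOC(=O)[C:9](CC)=[CH2:5].O=[C:6]=[O:2]`. As drawn, from left to right, this step is a loss of carbon dioxide from a beta-lactone ([2+2] cycloreversion to an alkene). In the drawn structures, C5-C6 and C9-O2 break, C5-C9 rises to a double bond and O2-C6 rises to a double bond.

The forecaster reasoned that C9-O2 would stretch ahead of C5-C6. It expected partial positive charge to build on C9. The forecaster thought the ethyl group should help that charge. It expected the ester group to work against the charge and to raise the barrier relative to a dialkyl case. For the overall energy, the forecaster reasoned that opening the small ring and forming carbon dioxide should outweigh the bonds lost. It expected conjugation of the alkene with the ester group to add further stabilisation.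

For all that now follows, energies are given in electronic energy at ωB97M-V/def2-TZVP//B3LYP-D3(BJ)/def2-SVP in the gas phase, unless something else is named, and a barrier is counted from the reactant at its lowest located minimum. The calculation gives a barrier in electronic energy above the reactant at its lowest located minimum at ωB97M-V/def2-TZVP//B3LYP-D3(BJ)/def2-SVP in the gas phase that comes to 41.2 kcal/mol. The blind forecast of 38.0 kcal/mol for the barrier in electronic energy above the reactant at its lowest located minimum at ωB97M-V/def2-TZVP//B3LYP-D3(BJ)/def2-SVP in the gas phase came out 3.2 kcal/mol too low.

Zero-point energy is the vibrational energy that a molecule retains in its lowest vibrational state. With that term included, the climb is a barrier in electronic energy with zero-point energy above the reactant at its lowest located minimum at ωB97M-V/def2-TZVP//B3LYP-D3(BJ)/def2-SVP in the gas phase that comes to 38.6 kcal/mol. Next comes a barrier in enthalpy above the reactant at its lowest located minimum at ωB97M-V/def2-TZVP//B3LYP-D3(BJ)/def2-SVP in the gas phase that comes to 39.0 kcal/mol. The following step along this ladder brings a barrier in free energy (harmonic, 1 atm) above the reactant at its lowest located minimum at ωB97M-V/def2-TZVP//B3LYP-D3(BJ)/def2-SVP in the gas phase that comes to 38.0 kcal/mol. A further treatment of the vibrations yields a barrier in free energy (low modes after Grimme, 1 atm) above the reactant at its lowest located minimum at ωB97M-V/def2-TZVP//B3LYP-D3(BJ)/def2-SVP in the gas phase that comes to 38.3 kcal/mol. The standard state comes at the end of the ladder, with a barrier in free energy (harmonic, 1 M) above the reactant at its lowest located minimum at ωB97M-V/def2-TZVP//B3LYP-D3(BJ)/def2-SVP in the gas phase that comes to 38.0 kcal/mol and a barrier in free energy (low modes after Grimme, 1 M) above the reactant at its lowest located minimum at ωB97M-V/def2-TZVP//B3LYP-D3(BJ)/def2-SVP in the gas phase that comes to 38.3 kcal/mol.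

The same structures can also be taken to other levels. On the geometries optimised at B3LYP-D3(BJ)/def2-SVP, the saddle point's and those of the minima on both sides, the barrier in electronic energy above the reactant at its lowest located minimum in the gas phase comes to 34.6 kcal/mol at B3LYP-D3(BJ)/def2-SVP, 32.3 kcal/mol at B3LYP-D3(BJ)/def2-TZVP, 44.5 kcal/mol at M06-2X/6-31G(d), 37.9 kcal/mol at PBE0-D3(BJ)/def2-TZVP and 41.2 kcal/mol at ωB97M-V/def2-TZVP. Taken one at a time, in electronic energy in the gas phase, the change from B3LYP-D3(BJ)/def2-SVP to B3LYP-D3(BJ)/def2-TZVP//B3LYP-D3(BJ)/def2-SVP lowers the barrier, counted from the reactant at its lowest located minimum, by 2.2 kcal/mol. In the same way, in electronic energy in the gas phase, the change from B3LYP-D3(BJ)/def2-SVP to PBE0-D3(BJ)/def2-TZVP//B3LYP-D3(BJ)/def2-SVP raises the barrier, counted from the reactant at its lowest located minimum, by 3.3 kcal/mol. For the remaining comparison, in electronic energy in the gas phase, the change from B3LYP-D3(BJ)/def2-SVP to M06-2X/6-31G(d)//B3LYP-D3(BJ)/def2-SVP raises the barrier, counted from the reactant at its lowest located minimum, by 9.9 kcal/mol.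

The surrounding medium is the final variation. For the first of two media, going from the gas phase to a conductor-like polarizable continuum model of acetonitrile at B3LYP-D3(BJ)/def2-SVP, in electronic energy, lowers the barrier, counted from the reactant at its lowest located minimum, by 1.7 kcal/mol, and going from the gas phase to the SMD (solvation model based on density) continuum model of acetonitrile at B3LYP-D3(BJ)/def2-SVP, in electronic energy, lowers the barrier, counted from the reactant at its lowest located minimum, by 1.9 kcal/mol. For the second, going from the gas phase to a conductor-like polarizable continuum model of toluene at B3LYP-D3(BJ)/def2-SVP, in electronic energy, moves the barrier, counted from the reactant at its lowest located minimum, by 0.8 kcal/mol, which counts as about the same, and going from the gas phase to the SMD (solvation model based on density) continuum model of toluene at B3LYP-D3(BJ)/def2-SVP, in electronic energy, moves the barrier, counted from the reactant at its lowest located minimum, by 0.9 kcal/mol, which counts as about the same.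

What remains is where the step leads. The computed path ends with a -14.1 kcal/mol reaction energy in electronic energy between the minima at the two ends of the path at ωB97M-V/def2-TZVP//B3LYP-D3(BJ)/def2-SVP in the gas phase. A second figure for the same two ends is a -17.0 kcal/mol reaction energy in electronic energy between the minima at the two ends of the path at B3LYP-D3(BJ)/def2-SVP in the gas phase. The third figure is a -9.5 kcal/mol reaction energy in electronic energy between the separate, relaxed molecules of the two sides at ωB97M-V/def2-TZVP//B3LYP-D3(BJ)/def2-SVP in the gas phase. Turning to the energy of the whole step, the blind forecast of -17.0 kcal/mol for the reaction energy in electronic energy between the separate, relaxed molecules of the two sides at ωB97M-V/def2-TZVP//B3LYP-D3(BJ)/def2-SVP in the gas phase came out 7.5 kcal/mol too low.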